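Bonds to account for in `CCC/[C:7](C)=[S+:3]/[O-:4].c1cc([C:6]#[CH:8])ccn1>>CCC[C@@:7]1(C)[S:3][O:4][C:6](c2ccncc2)=[CH:8]1`: C7-C8 and O4-C6 are the two new bonds, C7-S3 drops to a single bond, and C8-C6 drops to a double bond. Nothing breaks outright as drawn, and no atom leaves.

As drawn, from left to right, this step is a 1,3-dipolar cycloaddition of a sulfine (a thiocarbonyl oxide) to an alkyne.

Sorting out who is who. The left-hand molecule, the sulfine `CCC/[C:7](C)=[S+:3]/[O-:4]`, has C7 double-bonded to S3, and S3 carries O4. As drawn, S3 has a formal plus charge and O4 a formal minus charge. The chain C7, S3, O4 therefore has two ends, C7 and O4, and those are the atoms that pick up new neighbours. C7 bears a methyl group and an n-propyl group and has no hydrogen; the propyl group joins C7 through a methylene carbon.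

The other molecule, `[CH:8]#[C:6]c1ccncc1`, is a terminal alkyne on a pyridine ring. C8 is the terminal carbon and carries one hydrogen. C6 is the internal carbon and is bonded directly to the pyridine ring, at the ring carbon opposite the ring nitrogen. The ring nitrogen is not among the reacting atoms.

Now the connectivity, which is easy to mix up. The carbon end of the sulfine goes to the terminal alkyne carbon, so C7 bonds to C8. The oxygen end goes to the internal alkyne carbon, so O4 bonds to C6. In the product `CCC[C@:7]1(C)[CH:8]=[C:6](c2ccncc2)[O:4][S:3]1` the pyridine ring therefore sits on the carbon that holds O4, and the hydrogen stays on the carbon that holds C7.

Going round the new ring of the product: C7, S3, O4, C6, C8, and back to C7, five atoms in all. The remaining double bond, C8-C6, lies inside this ring. C7 now has four different groups on it (methyl, propyl, S3 and C8), and the product is drawn with a defined configuration there. The formal charges on S3 and O4 are gone in the product as drawn. The methyl group, the propyl group and the pyridine ring come through unchanged.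

At the saddle point the reacting atoms C7, S3, O4, C6 and C8 form a ring of five atoms. How far along its path does that saddle point lie?

Counted from the complex of the two partners, the energies are electronic, at B3LYP-D3(BJ)/def2-SVP in the gas phase; how far a bond has come is measured by the share made of its change in Wiberg bond order from end to end of the path. 20.4 kcal/mol up to the saddle point, -51.9 kcal/mol from end to end of the path. The saddle point has C7-C8 at 2.08 Å (bond order 0.41) and O4-C6 at 2.42 Å (bond order 0.19). There the two forming bonds have come 30% of their way on the mean; in its class, 405 steps computed alike, the median is 30% and eight of ten lie between 28% and 31%: this step lies at that median. Halved at the median of their reaction energies, -57.5 kcal/mol, these steps show a median of 29% at the saddle points of the more downhill half and of 30% in the other half: within a point of each other: in this class the two halves do not part; this step is of the less downhill half. Three classes, computed alike and ordered by their median reaction energies, each with that median and, behind it, the median of how far the bonds have come at its saddle points: this step's own class, 405 steps: -57.5 kcal/mol, 30%; 162 steps of the kind a [3,3]-sigmatropic rearrangement of an allylic cyanate or thiocyanate to an isocyanate or isothiocyanate: -29.8 kcal/mol, 38%; 333 steps of the kind a cheletropic loss of carbon monoxide from a cyclic ketone to a diene: +28.4 kcal/mol, 58%. A next step of this step's class has 2 points to allow for around the class's median: eight of ten or more of its steps keep within that. Oxidised sulfur needs a larger basis than def2-SVP. For steps of this kind the more reliable ωB97M-V/def2-TZVP puts the barrier about 7 kcal/mol higher than B3LYP-D3(BJ)/def2-SVP does, which would make it about 27 kcal/mol for this step. For steps of this kind ωB97M-V/def2-TZVP puts the reaction energy about 8 kcal/mol higher than B3LYP-D3(BJ)/def2-SVP does, which would make it about -44 kcal/mol for this step. At ωB97M-V/def2-TZVP the median reaction energy for this step's class would be about -50 kcal/mol in place of -57.5 kcal/mol.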